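Which bonds have to be broken and which have to gain order when `CC[C@:1]1(c2c(F)c(F)c(F)c(F)c2F)[CH2:7][C:3](=O)[O:8]1>>CC[C:1](c1c(F)c(F)c(F)c(F)c1F)=[CH2:7].O=[C:3]=[O:8]` is read from left to right, and what does the calculation give for the barrier of this step?

The step drawn here, read from left to right, is a loss of carbon dioxide from a beta-lactone ([2+2] cycloreversion to an alkene).

C7-C3 and C1-O8 are the two bonds that break. C7-C1 rises to a double bond, and O8-C3 rises to a double bond. No new bond forms between atoms that were unbonded in the reactant, and all four bonds of the ring stand among these changes.

The reactant `CC[C@:1]1(c2c(F)c(F)c(F)c(F)c2F)[CH2:7][C:3](=O)[O:8]1` holds a four-membered ring with the atoms in the order C1, C7, C3, O8. C3 is the carbonyl carbon of the ring: it carries an exocyclic oxygen by a double bond, and its two single bonds go to C7 and O8. That exocyclic oxygen stays on C3. C7 is a ring methylene with two hydrogens, placed between C1 and C3. O8 is the ring oxygen and links C3 to C1. C1 is the quaternary ring carbon and a stereocentre, and it bears no hydrogen: beyond C7 and O8 it carries an ethyl group and a pentafluorophenyl group, in which all five free positions of the benzene ring hold fluorine. None of the bonds inside the ethyl group or the pentafluorophenyl group changes.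

Two molecules come out of the step. In the alkene `[CH2:7]=[C:1](CC)c1c(F)c(F)c(F)c(F)c1F`, C1 bears the ethyl and pentafluorophenyl groups and is now no stereocentre, while C7 bears two hydrogens. In `O=[C:3]=[O:8]`, C3 bears its two oxygens by double bonds.

Geometries from B3LYP-D3(BJ)/def2-SVP; on them electronic energies in the gas phase, barriers from the reactant at its lowest located minimum.

Between B3LYP-D3(BJ)/def2-SVP and ωB97M-V/def2-TZVP this step's barrier moves by +7.5 kcal/mol: from 34.5 kcal/mol to 42.0 kcal/mol.

The 166 steps of its class computed alike show +6.4 kcal/mol in the median for that change, eight of ten between +4.3 kcal/mol and +8.0 kcal/mol: this step lies inside that span.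

What to allow for on a next step of this class computed alike: 2.1 kcal/mol around the barrier at B3LYP-D3(BJ)/def2-SVP with the class's median added, as in eight of ten or more of these steps.

Held against this step: the sum, 40.9 kcal/mol, lies 1.1 kcal/mol from the barrier at ωB97M-V/def2-TZVP, 42.0 kcal/mol: inside the allowance.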